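One partner is `C/[CH:4]=[N+:8](/C)[O-:1]`. C4 carries a methyl group and a hydrogen and is double-bonded to N8. N8 carries another methyl group and is also bonded to O1, which has no other neighbour. The other partner is `CC(=O)N(C)C[C:5]#[CH:7]`. C7 is the terminal alkyne carbon and carries a hydrogen. C5 is the inner alkyne carbon and carries a methylene group. That methylene group is joined to an amide nitrogen, which bears a methyl group and an acetyl group.

The step as drawn is `C/[CH:4]=[N+:8](/C)[O-:1].CC(=O)N(C)C[C:5]#[CH:7]>>CC(=O)N(C)C[C:5]1=[CH:7][O:1][N:8](C)[C@@H:4]1C`. The step drawn here, read from left to right, is a 1,3-dipolar cycloaddition of a nitrone to an alkyne.

Two bonds form: C4-C5 and O1-C7. C4-N8 drops to a single bond. C5-C7, a triple bond in the alkyne, is a double bond in the product. C7 keeps its hydrogen, C4 keeps its methyl group, and the methylene group stays on C5. The product, `CC(=O)N(C)CC1=CON(C)[C@@H]1C`, contains a ring of five atoms.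

To follow the path, some conventions are needed: unless something else is named, an energy here is an electronic energy at B3LYP-D3(BJ)/def2-SVP in the gas phase and a barrier is counted from the complex of the two partners. Bond orders are Wiberg bond orders in the IAO basis and charges are IAO charges. The atoms to look at are C4 and C5 on one side, O1 and C7 on the other. In the calculation, 3% into the stretch of the path in which the bonds change, the electronic energy at B3LYP-D3(BJ)/def2-SVP in the gas phase stands at 11.2 kcal/mol above the complex of the two partners; C4-C5 is 2.72 Å long (bond order 0.05), O1-C7 is 2.43 Å long (0.08).

Where on the path does the transition state lie? The transition state lies at 42% of the stretch of the path in which the bonds change. The saddle point carries a barrier of 20.7 kcal/mol in electronic energy above the complex of the two partners at B3LYP-D3(BJ)/def2-SVP in the gas phase. A second calculation gives a barrier of 23.5 kcal/mol in electronic energy above the complex of the two partners at ωB97M-V/def2-TZVP//B3LYP-D3(BJ)/def2-SVP in the gas phase. The path has a single stage.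

How far have the bond changes come at that saddle point? Judged by how far the bond changes have come at the transition state, 33% on average (under 40% early, over 60% late), the transition state is early; the per cent of the stretch says where it lies on the way, which is another measure.

Which of the two new bonds, C4-C5 or O1-C7, has come further there? At the transition state, C4-C5 and O1-C7 are about equally far along.

Do these two bonds change together along the whole path, or one after the other? Along the path C4-C5 and O1-C7 change together.

By what point has each of them gone halfway? C4-C5 has made half of its change by 54% of the stretch of the path in which the bonds change, and O1-C7 has made half of its change by 56% of that stretch.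

Turn once more to C4-C5 and O1-C7. 97% into the stretch of the path in which the bonds change, the electronic energy at B3LYP-D3(BJ)/def2-SVP in the gas phase stands at 24.3 kcal/mol below the complex of the two partners; C4-C5 is 1.60 Å long (bond order 0.93), O1-C7 is 1.46 Å long (0.99).

The point at 97% of that stretch is not the path's end: its energy stands 12.6 kcal/mol above the minimum at the product end of the path. The step comes with a -36.9 kcal/mol reaction energy in electronic energy between the minima at the two ends of the path at B3LYP-D3(BJ)/def2-SVP in the gas phase.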